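I start from the drawing: `COC(=O)[C:1]1([C:2](=[O:4])[N-:9][O:7][C:6](C)=O)CC1>>COC(=O)[C:1]1([N:9]=[C:2]=[O:4])CC1.C[C:6](=O)[O-:7]`.

C1-N9 has to form. C1-C2 has to break. N9-O7 has to break too. The step drawn here, read from left to right, is a Lossen rearrangement of an O-acyl hydroxamate anion to an isocyanate and a carboxylate ion.

Now the neighbours. The reactant carries a three-membered ring. C1 is a member of that ring, and it also bears the methyl ester group and C2. C2 is a carbonyl carbon, double-bonded to O4 and single-bonded to N9. N9 holds the formal negative charge. O7 links N9 to C6, the carbonyl carbon of the acetyl group. In the products, N9 ends bonded to both C1 and C2, and C2-N9 rises to a double bond. O7 leaves with C6 as the carboxylate ion.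

I have three drawn changes, and I need their sequence. What goes first? Does N9-O7 open before C1 moves? Does C1 shift from C2 to N9 as one event with it? Is there an intermediate on the way?

In the calculation, the path runs in one stage. The saddle point has a single imaginary frequency of 539i cm-1. What carries the motion in that mode? N9-O7 makes up 47% of the stretching of the three forming and breaking bonds in the imaginary mode, C1-N9 makes up 39% of the stretching of the three forming and breaking bonds in the imaginary mode and C1-C2 makes up 13% of the stretching of the three forming and breaking bonds in the imaginary mode.

I turn to the geometry. The reactant has N9-O7 at 1.45 Å at the reactant end of the path and C1-C2 at 1.53 Å. The optimised structure then shows lengths of 1.95 Å for C1-N9 and 1.67 Å for C1-C2 and 2.16 Å for N9-O7 at the transition state.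

Now I want bond orders. By bond order is meant the Wiberg bond order in the IAO basis, by charge the IAO charge, at B3LYP-D3(BJ)/ma-def2-SVP (with p functions on hydrogen). How far has each bond come? I take the oxygen end alone: N9-O7 has made 73% of its change in bond order at the transition state. At C1, C1-N9 has made 34% of its change in bond order, and C1-C2 has made 37% of its change in bond order. Along the path C1-C2 and C1-N9 change together. Along the path N9-O7 changes before C1-N9, and along the path N9-O7 changes before C1-C2. The bond order of C1-C2 at the transition state, 0.59, is larger than that of N9-O7, 0.24.

Where does the saddle point lie between the two ends? The saddle point is central, and on average the three forming and breaking bonds stand at 48% of their change in bond order at the transition state.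

Which atom takes up the charge as N9-O7 opens? The reactant has O7 with a charge of -0.28 e at the reactant end of the path and N9 with a charge of -0.39 e. The saddle point has O7 with a charge of -0.59 e at the transition state and N9 with a charge of -0.28 e.

Only now do I ask how high the climb is. Unless something else is named, barriers are counted from the minimum at the reactant end of the path and given in electronic energy, in a conductor-like polarizable continuum model of water, at ωB97M-V/def2-TZVP//B3LYP-D3(BJ)/ma-def2-SVP (with p functions on hydrogen); the geometries were optimised in that medium too. The calculation gives a barrier of 31.7 kcal/mol above the minimum at the reactant end of the path, in electronic energy at ωB97M-V/def2-TZVP//B3LYP-D3(BJ)/ma-def2-SVP (with p functions on hydrogen) in a conductor-like polarizable continuum model of water.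

Where does the step end? It ends with a reaction energy of -29.2 kcal/mol between the minima at the two ends of the path, in electronic energy at ωB97M-V/def2-TZVP//B3LYP-D3(BJ)/ma-def2-SVP (with p functions on hydrogen) in a conductor-like polarizable continuum model of water.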